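`CO[C:6]1=[C:8](C)[C@H:3]2[CH:11]=[C:5](C)[C@@H:7]1[C:4](=O)[O:9]2>>CO[c:6]1[cH:7][c:5](C)[cH:11][cH:3][c:8]1C.O=[C:4]=[O:9]`

`CO[C:6]1=[C:8](C)[C@H:3]2[CH:11]=[C:5](C(F)(F)F)[C@@H:7]1[C:4](=O)[O:9]2>>O=[C:4]=[O:9].CO[c:6]1[cH:7][c:5](C(F)(F)F)[cH:11][cH:3][c:8]1C`

Read from left to right, both reactions drawn here are of one class: each is a retro-Diels-Alder loss of carbon dioxide from the bicyclic adduct of a 2-pyrone and an alkyne.

Both reactions share one skeleton and one set of broken bonds. Each starting molecule is built on a six-membered carbon ring, running C3, C8, C6, C7, C5, C11 and back to C3, with double bonds drawn between C6 and C8 and between C5 and C11. A methoxy group stands on C6 and a methyl group on C8. C3 and C7 are the bridgeheads, each with one hydrogen, and a two-atom bridge spans them: the carbonyl carbon C4 hangs on C7, and the ring oxygen O9 links C4 to C3.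

Two bonds break, C7-C4 and C3-O9, and these are the two that hold the bridge to the ring. As drawn, no bond forms between atoms that were apart. C4, O9 and the carbonyl oxygen leave as carbon dioxide, and the six ring carbons remain as a benzene ring that keeps its methoxy group on C6 and its methyl group on C8.

One group is changed, the one on C5: the methyl member has a methyl group there, and the trifluoromethyl member a trifluoromethyl group. C5 loses no bond as drawn. It sits right next to C7, one end of the breaking C7-C4 bond, and two bonds from C3 by way of C11. In the benzene ring of each product, that group stands opposite C8.

A barrier means, for both members, the height above the reactant at its lowest located minimum; which barrier is the lower is said only for gaps over 1.0 kcal/mol; both kinds of energy rest on the geometries computed at B3LYP-D3(BJ)/def2-SVP, and the harmonic frequencies are computed there too; all barriers here come from one level, B3LYP-D3(BJ)/def2-SVP, in the gas phase; the zero-point-corrected energy is the electronic energy plus the zero-point energy of the harmonic vibrations.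

In electronic energy one finds a barrier of 10.6 kcal/mol for the methyl member and of 12.2 kcal/mol for the trifluoromethyl member, a gap of 1.6 kcal/mol with the methyl member as the lower.

In the zero-point-corrected energy the barrier is 9.2 kcal/mol for the methyl member and 10.5 kcal/mol for the trifluoromethyl member; the methyl member's is the lower by 1.3 kcal/mol.

From electronic energy to the zero-point-corrected energy the methyl member's barrier moves by -1.4 kcal/mol and the trifluoromethyl member's by -1.7 kcal/mol; the trifluoromethyl member's barrier less the methyl member's makes a gap of +1.6 kcal/mol before the change and of +1.3 kcal/mol after, a move of 0.3 kcal/mol.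

With 329 pairs of 247 reactions of this class counted, a barrier's move has a median size of 1.7 kcal/mol, a gap's move one of 0.1 kcal/mol, and eight of ten gaps move by no more than 0.2 kcal/mol; of the 129 pairs with a called gap in electronic energy the order is the same in the zero-point-corrected energy for 123, the other way round for none and too close to call for 6; this pair is among those counted.

If a further pair of this class is in question, the gap in the zero-point-corrected energy is usually found within 0.2 kcal/mol of the gap in electronic energy; a barrier by itself moves by 1.7 kcal/mol in the median, at least twice as far as a gap (0.1 kcal/mol); none of these numbers says how accurate the harmonic treatment is.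

Worked on this pair: a move of 0.3 kcal/mol, beyond the allowance of 0.2 kcal/mol; the pair's order holds: the methyl member has the lower barrier in electronic energy and in the zero-point-corrected energy.

How often such an estimate holds was counted on some computed cases of the class; for further cases it may hold less often.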